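Start with the groups, in the reaction as drawn: `FC(F)(F)O[C@@H:4]1[CH2:2][CH:3]=[N:7]1>>FC(F)(F)O/[CH:4]=[N:7]/[CH:3]=[CH2:2]`. What sits on the reacting atoms? C4 carries the trifluoromethoxy group, through its oxygen, and one hydrogen. C2 is a methylene group with bonds to C4 and C3. C3 carries one hydrogen and a double bond to N7, and N7 closes the four-membered ring through its bond to C4. N7 has no hydrogen and no group of its own.

What must change to reach the right-hand side? C2-C4 breaks. C2-C3 rises to a double bond. N7-C4 rises to a double bond. C3-N7 drops to a single bond. Read the open chain of the product and you meet the trifluoromethoxy group, then C4, N7 and C3, and C2 now forms a methylene end. Nothing enters and nothing leaves, so both sides hold the same atoms. As drawn, from left to right, this step is a four-electron ring opening of a 1-azetine.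

Where do the structures of the calculation come from? The saddle point and the minima on both sides were optimised at B3LYP-D3(BJ)/def2-SVP, and every other level you meet today is a single point on those geometries. So you have two questions to keep in mind. What barrier does each level give? And how far does each one stand from the barrier at the geometry's own level?

Energies are given in electronic energy at B3LYP-D3(BJ)/def2-SVP in the gas phase, unless something else is named, and a barrier is counted from the reactant at its lowest located minimum. Your starting value is a 25.5 kcal/mol barrier in electronic energy above the reactant at its lowest located minimum at B3LYP-D3(BJ)/def2-SVP in the gas phase. Now take the two levels that keep the basis set of the geometry's own level. The calculation arrives at a 27.9 kcal/mol barrier in electronic energy above the reactant at its lowest located minimum at PBE0-D3(BJ)/def2-SVP//B3LYP-D3(BJ)/def2-SVP in the gas phase. The next of the two yields a 29.9 kcal/mol barrier in electronic energy above the reactant at its lowest located minimum at ωB97X-D/def2-SVP//B3LYP-D3(BJ)/def2-SVP in the gas phase. The remaining level has another functional and another basis set, and there you read a 28.5 kcal/mol barrier in electronic energy above the reactant at its lowest located minimum at M06-2X/def2-TZVP//B3LYP-D3(BJ)/def2-SVP in the gas phase.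

What about the two ends of the step, the ring on the left and the chain on the right? The geometry's own level gives a reaction energy of -13.9 kcal/mol in electronic energy between the separate, relaxed molecules of the two sides at B3LYP-D3(BJ)/def2-SVP in the gas phase. The next single point comes to a reaction energy of -9.0 kcal/mol in electronic energy between the separate, relaxed molecules of the two sides at PBE0-D3(BJ)/def2-SVP//B3LYP-D3(BJ)/def2-SVP in the gas phase. After that you have a reaction energy of -8.3 kcal/mol in electronic energy between the separate, relaxed molecules of the two sides at ωB97X-D/def2-SVP//B3LYP-D3(BJ)/def2-SVP in the gas phase. The remaining level gives a reaction energy of -10.4 kcal/mol in electronic energy between the separate, relaxed molecules of the two sides at M06-2X/def2-TZVP//B3LYP-D3(BJ)/def2-SVP in the gas phase.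

Now return to the barrier and set each level against the geometry's own, in the same order as before. Going from B3LYP-D3(BJ)/def2-SVP to PBE0-D3(BJ)/def2-SVP//B3LYP-D3(BJ)/def2-SVP, in electronic energy in the gas phase, raises the barrier, counted from the reactant at its lowest located minimum, by 2.4 kcal/mol. Next in your list, going from B3LYP-D3(BJ)/def2-SVP to ωB97X-D/def2-SVP//B3LYP-D3(BJ)/def2-SVP, in electronic energy in the gas phase, raises the barrier, counted from the reactant at its lowest located minimum, by 4.4 kcal/mol. And for the remaining level, going from B3LYP-D3(BJ)/def2-SVP to M06-2X/def2-TZVP//B3LYP-D3(BJ)/def2-SVP, in electronic energy in the gas phase, raises the barrier, counted from the reactant at its lowest located minimum, by 3.0 kcal/mol.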